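In `CC[C@@:5]1(c2ccco2)[CH2:3][C:6](=O)[O:4]1>>CC[C:5](c1ccco1)=[CH2:3].O=[C:6]=[O:4]`, C5 carries an ethyl group and a furan ring, joined through the ring carbon next to the furan oxygen. C3 is a methylene group between C5 and the carbonyl carbon C6, and O4 bridges C6 and C5. The lactone ring of the reactant has four atoms. C3-C6 breaks and C5-O4 breaks, while C3-C5 rises to a double bond and O4-C6 rises to a double bond. The step drawn here, read from left to right, is a loss of carbon dioxide from a beta-lactone ([2+2] cycloreversion to an alkene).

What could be said before any number exists? The forecaster reasoned that C5-O4 should stretch first. It expected partial positive charge at C5 and partial negative charge on the carboxylate oxygen. The forecaster argued that the ethyl group and the furan ring should stabilise that positive charge. It reasoned that the barrier should then lie beneath that of an unsubstituted lactone. For the overall energy, the forecaster reasoned that the release should come mainly from opening the small ring. It expected conjugation between the new alkene and the furan ring to add some stabilisation.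

A barrier means nothing until its terms are fixed. Barriers are counted from the reactant at its lowest located minimum; unless something else is named they are given in electronic energy, in the gas phase, at ωB97M-V/def2-TZVP//B3LYP-D3(BJ)/def2-SVP. For this saddle point the calculation gives a barrier of 33.3 kcal/mol in electronic energy above the reactant at its lowest located minimum at ωB97M-V/def2-TZVP//B3LYP-D3(BJ)/def2-SVP in the gas phase. The blind forecast of 33.0 kcal/mol for the barrier in electronic energy above the reactant at its lowest located minimum at ωB97M-V/def2-TZVP//B3LYP-D3(BJ)/def2-SVP in the gas phase lies 0.3 kcal/mol under the calculated value and counts as a hit.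

Does that figure stay put when the kind of energy changes? The first rung of the ladder is a barrier of 31.4 kcal/mol in electronic energy with zero-point energy above the reactant at its lowest located minimum at ωB97M-V/def2-TZVP//B3LYP-D3(BJ)/def2-SVP in the gas phase. The second is a barrier of 31.7 kcal/mol in enthalpy above the reactant at its lowest located minimum at ωB97M-V/def2-TZVP//B3LYP-D3(BJ)/def2-SVP in the gas phase. The third is a barrier of 30.9 kcal/mol in free energy (harmonic, 1 atm) above the reactant at its lowest located minimum at ωB97M-V/def2-TZVP//B3LYP-D3(BJ)/def2-SVP in the gas phase. What do the low modes do? Treating them separately leaves a barrier of 31.0 kcal/mol in free energy (low modes after Grimme, 1 atm) above the reactant at its lowest located minimum at ωB97M-V/def2-TZVP//B3LYP-D3(BJ)/def2-SVP in the gas phase. A standard state is the reference pressure or concentration to which the free energy of each species is referred, and for a dissolved species it is a concentration. Under that second reference stand a barrier of 30.9 kcal/mol in free energy (harmonic, 1 M) above the reactant at its lowest located minimum at ωB97M-V/def2-TZVP//B3LYP-D3(BJ)/def2-SVP in the gas phase and a barrier of 31.0 kcal/mol in free energy (low modes after Grimme, 1 M) above the reactant at its lowest located minimum at ωB97M-V/def2-TZVP//B3LYP-D3(BJ)/def2-SVP in the gas phase.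

How much of the number belongs to the method? The geometries can stay as they are while the method is exchanged: with the saddle point and the minima on both sides kept as optimised at B3LYP-D3(BJ)/def2-SVP, the barrier in electronic energy above the reactant at its lowest located minimum in the gas phase comes to 25.3 kcal/mol at B3LYP-D3(BJ)/def2-SVP, 24.1 kcal/mol at B3LYP-D3(BJ)/6-31G(d), 33.0 kcal/mol at M06-2X/def2-TZVP, 30.9 kcal/mol at ωB97X-D/def2-TZVP and 33.3 kcal/mol at ωB97M-V/def2-TZVP. Each shift can then be taken singly. In electronic energy in the gas phase, the change from B3LYP-D3(BJ)/def2-SVP to B3LYP-D3(BJ)/6-31G(d)//B3LYP-D3(BJ)/def2-SVP lowers the barrier, counted from the reactant at its lowest located minimum, by 1.3 kcal/mol. Next, in electronic energy in the gas phase, the change from B3LYP-D3(BJ)/def2-SVP to M06-2X/def2-TZVP//B3LYP-D3(BJ)/def2-SVP raises the barrier, counted from the reactant at its lowest located minimum, by 7.7 kcal/mol. Finally, in electronic energy in the gas phase, the change from B3LYP-D3(BJ)/def2-SVP to ωB97X-D/def2-TZVP//B3LYP-D3(BJ)/def2-SVP raises the barrier, counted from the reactant at its lowest located minimum, by 5.5 kcal/mol.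

Where does the step lead, and between which end points? The calculation reaches a reaction energy of -12.3 kcal/mol in electronic energy between the minima at the two ends of the path at ωB97M-V/def2-TZVP//B3LYP-D3(BJ)/def2-SVP in the gas phase. Beside it stands a reaction energy of -16.4 kcal/mol in electronic energy between the minima at the two ends of the path at B3LYP-D3(BJ)/def2-SVP in the gas phase. A further count yields a reaction energy of -8.8 kcal/mol in electronic energy between the separate, relaxed molecules of the two sides at ωB97M-V/def2-TZVP//B3LYP-D3(BJ)/def2-SVP in the gas phase. The blind forecast of -16.0 kcal/mol for the reaction energy in electronic energy between the separate, relaxed molecules of the two sides at ωB97M-V/def2-TZVP//B3LYP-D3(BJ)/def2-SVP in the gas phase lies 7.2 kcal/mol under the calculated value.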